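Take nothing on trust, and start at the reactant end, with what is drawn: `c1ccc([C:9]#[N+:4][S-:7])cc1.CS/[CH:1]=[CH:6]/C>>CS[C@@H:1]1[C:9](c2ccccc2)=[N:4][S:7][C@H:6]1C`. Two separate molecules stand on the left of the arrow. In `[S-:7][N+:4]#[C:9]c1ccccc1` a phenyl ring is attached to C9, C9 is triply bonded to N4, and N4, with a formal positive charge, is bonded to S7, which has a formal negative charge. In `C/[CH:6]=[CH:1]/SC` C1 and C6 share a double bond; C1 bears the methylthio group and C6 bears a methyl group.

The step drawn here, read from left to right, is a 1,3-dipolar cycloaddition of a nitrile sulfide to an alkene.

What does the drawing itself demand? Two bonds form: C9-C1 and S7-C6. C1-C6 drops to a single bond. C9-N4 is drawn triple on one side of the arrow and double on the other. N4 stays bonded to C9 and to S7, and the formal charges of the drawing are gone on the right. The product as drawn holds a five-membered ring. Its members can be checked by hand: C1, C9, N4, S7 and C6. The phenyl ring stays on C9, the methylthio group on C1, the methyl group on C6.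

That much can be read and recounted by anyone. A drawing gives no heights, though, and it gives no distances. A height needs its terms: unless something else is named, barriers are counted from the complex of the two partners and given in electronic energy, in the gas phase, at B3LYP-D3(BJ)/def2-SVP. A claim on how far a bond has changed needs its terms too: the charges are IAO charges and the bond orders are of Wiberg's kind, in the IAO basis.

How far apart do C9 and C1 stand, and S7 and C6, at the opening of the stretch in which the bonds change? Once 1% of the stretch of the path in which the bonds change lies behind, the electronic energy at B3LYP-D3(BJ)/def2-SVP in the gas phase has come to 9.8 kcal/mol above the complex of the two partners; C9-C1 measures 2.67 Å (bond order 0.05), S7-C6 measures 3.01 Å (0.06).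

Where does the transition state lie? The transition state lies at 37% of the stretch of the path in which the bonds change.

How high is that saddle point? The calculation gives a barrier that comes to 15.8 kcal/mol above the complex of the two partners, in electronic energy at B3LYP-D3(BJ)/def2-SVP in the gas phase. Beside it stands a barrier that comes to 18.7 kcal/mol above the complex of the two partners, in electronic energy at ωB97M-V/def2-TZVP//B3LYP-D3(BJ)/def2-SVP in the gas phase.

And how far have the two forming bonds come at that saddle point? The two forming bonds have made 28% of their change in bond order at the transition state, on average: by that measure (under 40% early, over 60% late) it is early; where it lies on the way, in per cent of the stretch, is another measure. Along the path the bonds change in one stage.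

On the other side of the saddle point, what do C9-C1 and S7-C6 measure, and what is the energy there? Once 76% of the stretch of the path in which the bonds change lies behind, the electronic energy at B3LYP-D3(BJ)/def2-SVP in the gas phase has come to 6.0 kcal/mol below the complex of the two partners; C9-C1 measures 1.71 Å (bond order 0.87), S7-C6 measures 2.37 Å (0.74).

The point at 76% of that stretch is not the path's end: its energy stands 28.0 kcal/mol above the minimum at the product end of the path. Over the whole step the calculation finds a -34.0 kcal/mol reaction energy between the minima at the two ends of the path, in electronic energy at B3LYP-D3(BJ)/def2-SVP in the gas phase. On the same geometries the more reliable ωB97M-V/def2-TZVP gives this step a reaction energy of -42.8 kcal/mol.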